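Which bonds have to be made and broken in `c1ccc(O[C@H:9]([CH:1]=[CH2:7])[O:8][C:6]#[N:4])cc1>>c1ccc(O/[CH:9]=[CH:1]/[CH2:7][N:4]=[C:6]=[O:8])cc1`? One of each: N4-C7 forms and O8-C9 breaks. Now read the left-hand structure atom by atom. C9 carries a hydrogen, the phenoxy oxygen, O8 and the vinyl carbon C1. O8 is bonded to C6, and C6 is joined to N4 by a triple bond: the cyano group is attached to C9 through O8. C1 is double-bonded to C7, the methylene end of the vinyl group. What links N4 to C7 in the reactant? As drawn, only the chain of atoms N4, C6, O8, C9, C1, C7.

Walk along that chain and the other changes appear. C6-O8 rises to a double bond. N4-C6 drops to a double bond. These two changes give the isocyanate group, in which C6 has a double bond to each of its neighbours. At the other end of the chain, C9-C1 rises to a double bond, and C1-C7 drops to a single bond. Where does the nitrogen end up? On C7, which in the product is a methylene carbon bonded to C1 and N4. And the phenoxy group? Its oxygen stays on C9, and its phenyl ring of six carbons takes part in none of these changes. C9 is a stereocentre in the reactant and carries a double bond in the product, where it has three neighbours: the phenoxy oxygen, C1 and a hydrogen. How do the two ends of the chain reach each other? At the saddle point the reacting atoms form a ring of six atoms: N4, C6, O8, C9, C1 and C7. So how high is that saddle point?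

Energies are electronic, at B3LYP-D3(BJ)/def2-SVP; the barrier is counted from the minimum at the reactant end of the path; each number in a solvent rests on single points at the gas-phase geometries and is set against the gas phase; 0.5 kcal/mol or less counts as about the same. In the calculation, this rearrangement has a barrier of 7.8 kcal/mol in the gas phase. In the conductor-like model acetonitrile lowers the barrier by 3.3 kcal/mol and toluene lowers it by 1.7 kcal/mol. In SMD acetonitrile lowers the barrier by 3.7 kcal/mol and toluene lowers it by 2.0 kcal/mol. Which of the two continuum models is used, the conductor-like one or SMD, moves the barrier by no more than 0.5 kcal/mol for either solvent. Charges are IAO charges. The labelled atoms are, as drawn, N4, C6, O8, C9, C1 and C7: at them N4-C7 forms, O8-C9 breaks, C6-O8 rises to a double bond, C9-C1 rises to a double bond, N4-C6 drops to a double bond and C1-C7 drops to a single bond. Signs aside, the labelled atoms bear 0.18 e more charge at the transition state than at the reactant end of the path. Take 100 steps computed alike whose labelled atoms bear over 0.10 e more charge, signs aside, at the transition state: acetonitrile in the conductor-like model lowers the barrier in 73 of them, leaves it about the same in 20 and raises it in 7; this step is among the 73 with the lower barrier; in SMD acetonitrile lowers this step's barrier.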